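Which bonds change when this borane meets this alkyne, and how high is the barrier?

Let us read the drawing: `CC(C)(c1ccco1)[C:5]#[CH:6].C1CO[BH:2]O1>>CC(C)(c1ccco1)[C:5](=[CH2:6])[B:2]1OCCO1`. The alkyne is `[CH:6]#[C:5]C(C)(C)c1ccco1`, and its triple bond joins C5 and C6. C6 is the terminal carbon and bears one hydrogen. The other neighbour of C5 is a quaternary carbon, and that carbon carries two methyl groups and a furan ring, attached through the ring carbon next to the furan oxygen. The borane is `[BH:2]1OCCO1`. Its boron, B2, stands in a five-membered ring of boron, two oxygens and two methylene carbons, and B2 has three neighbours: the two ring oxygens and the hydrogen H2. All atoms of both molecules are drawn neutral.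

As drawn, from left to right, this step is a hydroboration of an alkyne by a free monomeric borane, boron and hydrogen adding to one side over four centres.

Four atoms take part: C5, C6, B2 and H2. The new bond C5-B2 joins boron to the alkyne carbon that bears the quaternary carbon. C6-H2 is the second new bond, and it puts H2 on the terminal carbon. B2-H2 breaks. C5-C6, drawn as a triple bond in the alkyne, is drawn as a double bond in the product, `[CH2:6]=[C:5]([B:2]1OCCO1)C(C)(C)c1ccco1`. In that product C5 bears the boron ring, C6 is a methylene end with the former H2 beside its original hydrogen, and B2 bears C5 where H2 stood.

Both barriers count from the separated molecules, at B3LYP-D3(BJ)/def2-SVP, with geometries and harmonic frequencies of that level, as ideal gases at 298.15 K and 1 atm each; in this class two molecules meet at the saddle point. The Gibbs free energy of activation is the electronic barrier plus the changes in zero-point energy and thermal enthalpy, plus the entropy term, which is minus the temperature times the change in entropy. A correction of +13.5 kcal/mol leads from this step's barrier of 29.6 kcal/mol in electronic energy to 43.1 kcal/mol in free energy. At the saddle point the two partners travel and tumble as one body; the free motion that is lost shows in the entropy term, +13.7 kcal/mol by itself. 126 of this class's steps give a median correction of +12.8 kcal/mol; their middle four fifths span +11.2 kcal/mol to +14.2 kcal/mol; the step told here lies inside that range. Expect a further step's barrier in free energy to be its electronic barrier plus 12.8 kcal/mol, with a margin of 1.6 kcal/mol, as in at least four of five counted steps of the class. The rule's answer for this step is 42.4 kcal/mol, the calculated barrier 43.1 kcal/mol; they part by 0.7 kcal/mol: inside the margin.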